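`Fc1c(F)c(F)c([C:7]2=[CH:6][CH:3]=[CH:8][C@@H:5]2[SiH3:4])c(F)c1F>>Fc1c(F)c(F)c([C@@:7]2([SiH3:4])[CH:6]=[CH:3][CH:8]=[CH:5]2)c(F)c1F`

`CO[C:7]1=[CH:6][CH:3]=[CH:8][C@@H:5]1[SiH3:4]>>CO[C@@:7]1([SiH3:4])[CH:6]=[CH:3][CH:8]=[CH:5]1`

Read from left to right, both reactions drawn here are of one class: each is a [1,5]-sigmatropic shift of a silyl group around a cyclopentadiene ring.

The two structures differ in one group: on C7, the pentafluorophenyl member carries a pentafluorophenyl ring, joined through one of its carbons, and the methoxy member carries a methoxy group, joined through its oxygen. Each reactant is a cyclopentadiene with a silyl group on its saturated ring carbon. Walking round the ring: C5 carries a hydrogen and Si4, C7 carries the varied group, C7 and C6 share a double bond, C6 and C3 a single bond, C3 and C8 a double bond, C8 and C5 a single bond, and C5 is bonded back to C7.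

The bond changes are the same in both members. Si4-C7 forms and Si4-C5 breaks. C7-C6 drops to a single bond, C3-C8 drops to a single bond, C5-C8 rises to a double bond, and C6-C3 rises to a double bond.

The varied group sits directly on C7, the atom at which the new bond to Si4 forms, and C7 is next to C5, the atom whose bond to Si4 breaks. Each product is a cyclopentadiene isomeric with its reactant, with C7 as the saturated ring carbon, carrying Si4 and the varied group side by side.

The zero of both barriers is the reactant at its lowest located minimum; each structure is the one optimised in the gas phase, and the solvent model is laid on it by a single point; electronic energy and the level B3LYP-D3(BJ)/def2-SVP hold for every barrier here; two barriers that lie 1.0 kcal/mol or less apart count as too close to call.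

For the pentafluorophenyl member the barrier in the gas phase is 17.7 kcal/mol, for the methoxy member it is 20.9 kcal/mol; the gap is 3.2 kcal/mol, and the lower barrier is the pentafluorophenyl member's.

In a conductor-like polarizable continuum model of acetonitrile the barrier is 17.8 kcal/mol for the pentafluorophenyl member and 20.9 kcal/mol for the methoxy member; between the two lies a gap of 3.1 kcal/mol, the pentafluorophenyl member being the lower.

Going from the gas phase to the conductor-like model of acetonitrile, the barrier of the pentafluorophenyl member moves by +0.1 kcal/mol, that of the methoxy member by 0.0 kcal/mol; the gap, the methoxy member's barrier less the pentafluorophenyl member's, goes from +3.2 kcal/mol to +3.1 kcal/mol: a move of 0.1 kcal/mol.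

For the 132 pairs counted in this class, which 107 reactions make up, by size, the median move is 0.1 kcal/mol for a barrier and 0.2 kcal/mol for a gap, and eight gaps of ten move by 0.5 kcal/mol or less; counted over the 98 pairs whose gap is called in the gas phase: the same order in the conductor-like model of acetonitrile in 95, the other order in none, too close to call in 3; this pair is among those counted.

As for a further pair of this class, the gap in the conductor-like model of acetonitrile is estimated as the gap in the gas phase, plus or minus 0.5 kcal/mol in eight cases of ten; a single barrier moves no further here than a gap: 0.1 kcal/mol in the median against 0.2 kcal/mol; the 0.5 kcal/mol comes from the spread of the gaps' moves and holds nothing of the error of the continuum model.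

This pair's own move of the gap, 0.1 kcal/mol, lies within the 0.5 kcal/mol of eight in ten; the pair's order holds: the pentafluorophenyl member has the lower barrier in the gas phase and in the conductor-like model of acetonitrile.

How often such an estimate holds was counted on some computed cases of the class; for further cases it may hold less often.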